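Start with the ring where the bonds change, in `CC/[CH:5]=[N+:8](/C)[O-:2].C/[CH:1]=[CH:7]\C(F)(F)F>>CC[C@@H:5]1[N:8](C)[O:2][C@@H:1](C)[C@H:7]1C(F)(F)F`: at the transition state the reacting atoms C5, N8, O2, C1 and C7 form a ring of five atoms. The step drawn here, read from left to right, is a 1,3-dipolar cycloaddition of a nitrone to an alkene.

Take the left side molecule by molecule. In `CC/[CH:5]=[N+:8](/C)[O-:2]`, C5 is doubly bonded to N8 and carries an ethyl group, N8 carries a methyl group and a formal plus charge, and O2 carries the formal minus charge. In `C/[CH:1]=[CH:7]\C(F)(F)F`, C1 and C7 are doubly bonded; C1 carries a methyl group and C7 a trifluoromethyl group. Two new bonds form, C5-C7 and O2-C1. C5-N8 drops to a single bond, and C7-C1 drops to a single bond. In the product the atoms are linked in a ring running C5, N8, O2, C1, C7.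

The saddle point in question is the endo one, with methyl as the reference group. It and the minima on both sides were optimised at B3LYP-D3(BJ)/def2-SVP, and every other level here is a single point on those geometries. A synthetic chemist reading this has plain questions. How high is the barrier at each level? How large is the reaction energy? What does each single point shift against the geometry's own level?

For the numbers, here the level is B3LYP-D3(BJ)/def2-SVP in the gas phase, energies are told in electronic energy and a barrier is measured from the separated molecules, save where something else is named. The calculation gives a barrier of 4.6 kcal/mol in electronic energy above the separated molecules at B3LYP-D3(BJ)/def2-SVP in the gas phase. The first single point comes out with a barrier of 5.9 kcal/mol in electronic energy above the separated molecules at M06-2X/6-31G(d)//B3LYP-D3(BJ)/def2-SVP in the gas phase. The second comes out with a barrier of 10.7 kcal/mol in electronic energy above the separated molecules at ωB97X-D/6-311+G(d,p)//B3LYP-D3(BJ)/def2-SVP in the gas phase.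

Now the other end of the step, the product `CC[C@H]1[C@H](C(F)(F)F)[C@H](C)ON1C`. The optimised structures of the two sides have a -33.7 kcal/mol reaction energy in electronic energy between the separate, relaxed molecules of the two sides at B3LYP-D3(BJ)/def2-SVP in the gas phase. Next comes a -43.3 kcal/mol reaction energy in electronic energy between the separate, relaxed molecules of the two sides at M06-2X/6-31G(d)//B3LYP-D3(BJ)/def2-SVP in the gas phase. Then comes a -34.5 kcal/mol reaction energy in electronic energy between the separate, relaxed molecules of the two sides at ωB97X-D/6-311+G(d,p)//B3LYP-D3(BJ)/def2-SVP in the gas phase.

Back to the barrier, taking the two single points in the same order. For the first, going from B3LYP-D3(BJ)/def2-SVP to M06-2X/6-31G(d)//B3LYP-D3(BJ)/def2-SVP, in electronic energy in the gas phase, raises the barrier, counted from the separated molecules, by 1.3 kcal/mol. For the second, going from B3LYP-D3(BJ)/def2-SVP to ωB97X-D/6-311+G(d,p)//B3LYP-D3(BJ)/def2-SVP, in electronic energy in the gas phase, raises the barrier, counted from the separated molecules, by 6.1 kcal/mol.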